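What has to be known first is what sits on the reacting atoms in `Fc1ccccc1[C:1]([CH:7]=[C:6]=[O:3])=[O:8].C[C:2]#[CH:5]>>C[c:2]1[c:6](=[O:3])[cH:7][c:1](-c2ccccc2F)[o:8][cH:5]1`. C1 carries the fluorophenyl ring and the carbonyl oxygen O8. Its neighbour C7 bears one hydrogen and is joined to C6, the central carbon of the ketene, which holds O3. In the alkyne, C2 carries the methyl group and C5 carries a hydrogen. Two bonds must form, O8-C5 and C6-C2. C1-C7 rises to a double bond, O8-C1 and C6-C7 drop to single bonds, and C2-C5 drops from a triple to a double bond. The product carries a six-membered ring.

The step drawn here, read from left to right, is a [4+2] cycloaddition of an alpha-oxoketene with an alkyne to a 4H-pyran-4-one.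

What might one expect from these structures alone? The forecaster reasoned that C6 would be strongly electrophilic. It thought that a terminal alkyne would be a weakly activated partner. It argued that the methyl-bearing C2 bonding to C6 would get less charge-transfer help than the opposite orientation, and that this would push the barrier up somewhat. An alkyne was also expected to pay a larger distortion cost than an alkene. For the reaction energy, the forecaster reasoned that two pi bonds would be exchanged for two sigma bonds. It expected delocalization in the conjugated product ring to help, and it expected the alkyne partner to add further exothermicity.

What must be fixed before any value can mean anything? The convention: unless something else is named, an energy here is an electronic energy at ωB97M-V/def2-TZVP on geometries from B3LYP-D3(BJ)/def2-SVP in the gas phase, and a barrier is counted from the separated molecules. How high is the saddle point, then? The calculation finds a barrier in electronic energy above the separated molecules at ωB97M-V/def2-TZVP//B3LYP-D3(BJ)/def2-SVP in the gas phase that comes to 25.3 kcal/mol. The blind forecast of 27.0 kcal/mol for the barrier in electronic energy above the separated molecules at ωB97M-V/def2-TZVP//B3LYP-D3(BJ)/def2-SVP in the gas phase lies 1.7 kcal/mol over the calculated value and counts as a hit.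

Is the electronic energy the quantity to trust? The next kind of energy brings a barrier in electronic energy with zero-point energy above the separated molecules at ωB97M-V/def2-TZVP//B3LYP-D3(BJ)/def2-SVP in the gas phase that comes to 26.6 kcal/mol. Then comes a barrier in enthalpy above the separated molecules at ωB97M-V/def2-TZVP//B3LYP-D3(BJ)/def2-SVP in the gas phase that comes to 26.0 kcal/mol.

The free energy of activation is the difference in free energy between the saddle point and the starting point, the quantity that enters a rate. For that quantity the calculation has a barrier in free energy (harmonic, 1 atm) above the separated molecules at ωB97M-V/def2-TZVP//B3LYP-D3(BJ)/def2-SVP in the gas phase that comes to 37.8 kcal/mol. How much hangs on the low modes? Their treatment gives a barrier in free energy (low modes after Grimme, 1 atm) above the separated molecules at ωB97M-V/def2-TZVP//B3LYP-D3(BJ)/def2-SVP in the gas phase that comes to 38.4 kcal/mol. And the standard state? The harmonic treatment now gives a barrier in free energy (harmonic, 1 M) above the separated molecules at ωB97M-V/def2-TZVP//B3LYP-D3(BJ)/def2-SVP in the gas phase that comes to 35.9 kcal/mol. Its counterpart for the low modes is a barrier in free energy (low modes after Grimme, 1 M) above the separated molecules at ωB97M-V/def2-TZVP//B3LYP-D3(BJ)/def2-SVP in the gas phase that comes to 36.5 kcal/mol.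

From where should the count start? The two partners can first form a complex, and that minimum is a zero of its own. That zero brings a barrier in electronic energy above the complex of the two partners at ωB97M-V/def2-TZVP//B3LYP-D3(BJ)/def2-SVP in the gas phase that comes to 28.4 kcal/mol. On the same zero stands a barrier in free energy (low modes after Grimme, 1 atm) above the complex of the two partners at ωB97M-V/def2-TZVP//B3LYP-D3(BJ)/def2-SVP in the gas phase that comes to 31.1 kcal/mol. How far apart do the two zeros lie? Counted from the complex of the two partners the barrier in electronic energy at B3LYP-D3(BJ)/def2-SVP in the gas phase is 4.9 kcal/mol higher than counted from the separated molecules. Keep basis-set superposition in mind: with a double-zeta basis, partners that sit close use each other's basis functions, so the complex and the saddle point both come out a few kcal/mol too low relative to the separated molecules.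

Where does the step lead? The reaction has a -54.8 kcal/mol reaction energy in electronic energy between the separate, relaxed molecules of the two sides at ωB97M-V/def2-TZVP//B3LYP-D3(BJ)/def2-SVP in the gas phase. The blind forecast of -55.0 kcal/mol for the reaction energy in electronic energy between the separate, relaxed molecules of the two sides at ωB97M-V/def2-TZVP//B3LYP-D3(BJ)/def2-SVP in the gas phase lies 0.2 kcal/mol under the calculated value and counts as a hit. The path has a -51.7 kcal/mol reaction energy in electronic energy between the minima at the two ends of the path at ωB97M-V/def2-TZVP//B3LYP-D3(BJ)/def2-SVP in the gas phase. The same path also has a -56.7 kcal/mol reaction energy in electronic energy between the minima at the two ends of the path at B3LYP-D3(BJ)/def2-SVP in the gas phase.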